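The drawing `COC[CH2:2][CH2:3][Se@@:5](C)=[O:8]>>COC[CH:2]=[CH2:3].C[Se:5][OH:8]` puts a methyl group and a doubly bound oxygen, O8, on Se5, and next to Se5 stands the methylene carbon C3. The step drawn here, read from left to right, is a selenoxide syn elimination. C3 is bonded to C2, a methylene carbon that bears H2 and a methoxymethyl group. The H2-O8 bond forms and the H2-C2 bond breaks, and H2 passes from C2 to O8. In the same step the C3-Se5 bond breaks, C2-C3 rises to a double bond and Se5-O8 drops to a single bond. At the saddle point the reacting atoms C2, C3, Se5, O8 and H2 form a ring of five atoms. The two products are `[CH2:3]=[CH:2]COC`, an allyl methyl ether, and `C[Se:5][OH:8]`, in which O8 on Se5 carries H2. As its zero a barrier has the reactant at its lowest located minimum; every barrier here is an electronic energy at B3LYP-D3(BJ)/def2-SVP; nothing was optimised in a solvent model: the gas-phase geometries are kept, and the energy in such a model is computed on them as they are. In the gas phase this step's barrier is 20.7 kcal/mol; in a conductor-like polarizable continuum model of toluene it is 21.7 kcal/mol, and the shift is +1.0 kcal/mol. In the class as counted, 134 steps, the shifts centre on a median of +1.1 kcal/mol, with eight of ten inside +0.4 kcal/mol to +1.5 kcal/mol; this step is one of the counted; it lies within that span. With a further step of the class in view, the barrier in the conductor-like model of toluene is estimated as the one in the gas phase plus 1.1 kcal/mol, the margin being 0.7 kcal/mol (so far does the span reach from its median); what the margin covers is the shift's spread among the counted steps, not a model's error; at 0.7 kcal/mol the margin is over half of the median's 1.1 kcal/mol: the rule says which way the barrier shifts rather than how far. Carried out on this step, the rule gives 20.7 kcal/mol plus 1.1 kcal/mol, that is 21.8 kcal/mol, while the conductor-like model of toluene gives 21.7 kcal/mol; the gap, 0.1 kcal/mol, lies inside the margin; had nothing been added, 1.0 kcal/mol would lie between the two.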